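`C[N+:7]([B-:9](F)(F)[CH2:2][C:1](C1CC1)=[CH2:8])=[CH2:4]>>C[N:7]([B:9](F)F)[CH2:4][CH2:8][C:1](C1CC1)=[CH2:2]`

`C[N+:7]([B-:9](F)(F)[CH2:2][C:1](c1cccc(C#N)c1)=[CH2:8])=[CH2:4]>>C[N:7]([B:9](F)F)[CH2:4][CH2:8][C:1](c1cccc(C#N)c1)=[CH2:2]`

Each of the two reactions drawn here, read from left to right, is a transfer of the allyl group from boron to the imine carbon within the adduct of an allylborane with an imine, over a ring of six, giving an aminoborane.

Both reactions share the same core. In each reactant, boron B9 carries two fluorines and is bonded to the imine nitrogen N7, with a formal minus charge on B9 and a formal plus charge on N7. N7 also holds a methyl group, and a double bond joins it to the methylene carbon C4. The remaining substituent on B9 is the allyl unit: methylene C2, then C1, then the terminal methylene C8, with a double bond between C1 and C8.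

The cyclopropyl member and the 3-cyanophenyl member make and break the same bonds. C8-C4 forms, joining the end of the allyl unit to the imine carbon, and C2-B9 breaks. C1-C2 rises to a double bond, while C8-C1 and N7-C4 each drop to a single bond. The atoms C1, C2, B9, N7, C4 and C8 make up the ring of six.

The one change is the group on C1. The cyclopropyl member has a three-membered carbon ring there; the 3-cyanophenyl member has a benzene ring with a cyano group meta to the point of attachment. C1 keeps its three carbon neighbours, and the group stands next to C2 and C8, where a bond breaks and a bond forms.

Each product is an aminoborane. N7, now neutral, carries the methyl group, B9 with its two fluorines, and C4; C4 is bonded to C8, and C8 to C1, which holds the terminal methylene C2 by a double bond.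

A barrier means, for both members, the height above the reactant at its lowest located minimum; the energies at both levels rest on the geometries optimised at B3LYP-D3(BJ)/def2-SVP; two barriers that lie 1.0 kcal/mol or less apart count as too close to call; electronic energy and the gas phase apply to every barrier here.

The cyclopropyl member's barrier stands at 4.6 kcal/mol and the 3-cyanophenyl member's at 4.4 kcal/mol at B3LYP/def2-SVP: 0.2 kcal/mol apart, and so too close to call.

At B3LYP-D3(BJ)/def2-SVP, the cyclopropyl member has a barrier of 2.9 kcal/mol and the 3-cyanophenyl member one of 4.7 kcal/mol; the gap is 1.8 kcal/mol, and the lower barrier is the cyclopropyl member's.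

The change from B3LYP/def2-SVP to B3LYP-D3(BJ)/def2-SVP moves the cyclopropyl member's barrier by -1.7 kcal/mol and the 3-cyanophenyl member's by +0.3 kcal/mol; the gap between the two, counted as the 3-cyanophenyl member's barrier less the cyclopropyl member's, changes from -0.2 kcal/mol to +1.8 kcal/mol, by 2.0 kcal/mol.

With 213 pairs of 158 reactions of this class counted, the same change of level moves a barrier by 1.5 kcal/mol in the median and a pair's gap by 0.4 kcal/mol, sizes without sign; eight of ten gaps move by 1.4 kcal/mol or less; the order that is called at B3LYP/def2-SVP, in 131 pairs, stands at B3LYP-D3(BJ)/def2-SVP in 116, is turned round in none and is too close to call in 15; this pair is one of those counted.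

Where a further pair of the class comes in, take the gap at B3LYP/def2-SVP as the estimate of the gap at B3LYP-D3(BJ)/def2-SVP, usually to within 1.4 kcal/mol; against a gap's 0.4 kcal/mol, a barrier's own median move is 1.5 kcal/mol: twice as much or more; how true either level is lies outside these numbers.

Worked on this pair: a move of 2.0 kcal/mol, beyond the allowance of 1.4 kcal/mol; and an order that cannot be called at B3LYP/def2-SVP is called at B3LYP-D3(BJ)/def2-SVP: the lower barrier is the cyclopropyl member's.

How often such an estimate holds was counted on some computed cases of the class; for further cases it may hold less often.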